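`c1nc2[n:7]([C@H:3]3[CH2:6][N:2](S(=O)(C=C)=O)[CH2:1][CH2:4][CH2:5]3)nc(C#CCOc3ccccc3)c2c(N)n1`

This molecule has a piperidine ring, a fused pyrazolopyrimidine and a benzene ring at the end of a long arm. The piperidine joins the pyrazole half of the fused system through the single bond C3-N7. The benzene ring hangs from another carbon of that pyrazole half, through an alkyne, a methylene and an ether oxygen. The pyrimidine half carries an amino group. `c1nc2[n:7]([C@H:3]3[CH2:6][N:2](S(=O)(C=C)=O)[CH2:1][CH2:4][CH2:5]3)nc(C#CCOc3ccccc3)c2c(N)n1`

The source of the structures and energies is a neural network potential, OrbMol v2.

Now for the moving part, the ring C1-C4-C5-C3-C6-N2. C3 is the stereocentre, and it holds the whole fused system through N7. Its ring neighbours are C5 and C6. N2 is a sulfonamide nitrogen, bonded to C1 and C6, and it carries a sulfonyl group with a vinyl end. C1, C4, C5 and C6 bear hydrogens only, which leaves the substituents on C3 and N2.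

The motion is a piperidine ring passing out of its chair.

The drawing leaves several things open. Does N7 sit axial or equatorial on C3 at the start? Where does the ring land: in another chair or in some other shape? Does N2 stay planar under its sulfonyl group, or does it pyramidalise on the way? Does the ring pucker deeper along the path? And what does the step cost?

Taking these in turn, N7 on C3 is axial in the starting chair. The path starts from this chair, which need not be the lower one. The ring sets out as a chair and ends as a twist-boat.

The potential stands in for ωB97M-V/def2-TZVPD.

The angle sum at N2 is about 360° in the chair, 358° at the saddle and about 360° in the twist-boat. In the chair the ring's puckering amplitude is 0.53 Å, at the saddle point 0.52 Å, in the twist-boat 0.74 Å.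

The measure is gas-phase electronic energy, from the starting minimum.

The path from the chair passes through a saddle point 8.8 kcal/mol above the start.

A single initial conformer stands behind the barrier.

The step ends 2.2 kcal/mol above its start. From the twist-boat, the path back to the saddle point costs 6.6 kcal/mol for the reverse step.

This is the first leg of a ring inversion; the way on to the other chair was not computed.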